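`c1c(cc(Sc2cc(c([c:2]c2OC[CH:4]=[CH2:9])O)C(N2Cc3c(cccc3)C2)=O)cc1Cl)Cl`

Next to the radical carbon C2 of the reactant stand two ring carbons, one bearing a hydroxy group and the other an allyloxy group, whose double bond joins C4 to the terminal carbon C9: `c1c(cc(Sc2cc(c([c:2]c2OC[CH:4]=[CH2:9])O)C(N2Cc3c(cccc3)C2)=O)cc1Cl)Cl>>c1(Sc2cc(C(=O)N3Cc4ccccc4C3)c([c:2]3c2OC[CH:4][CH2:9]3)O)cc(Cl)cc(c1)Cl`. Beyond the allyloxy carbon, the adjacent ring carbon bears the sulfur of a dichlorophenyl thioether. Beyond the hydroxy carbon, the adjacent ring carbon bears an amide carbonyl group, whose nitrogen lies in a fused ring. What happens here is a closure of a six-membered ring by an aryl radical onto an allyl group. C9-C2 forms as a new bond. C9-C4 turns into a single bond. In the product, C4 bears the unpaired electron, and C9 is a methylene group between C4 and C2. The alkene carbons of the reactant show C9-C4 at 1.32 Å at the path's reactant end. How close are C9 and C2 at the saddle point, and how long is the alkene bond there? The computed structure shows C9-C2 at 2.36 Å in the transition structure, beside C9-C4 measuring 1.34 Å in the transition structure. The new ring carries C9-C2 of length 1.51 Å in the path's last minimum and C9-C4 at 1.48 Å at the product end. How high does the barrier lie, and where does the step come out in energy? For the energies, barriers start from the minimum on the reactant side, as gas-phase free energy (low modes after Grimme, 298 K, 1 atm). The coordinates and energies were obtained with OrbMol v2, which is a neural network potential. The ring closure has a 4.7 kcal/mol barrier. The step as a whole comes with a reaction energy of -40.5 kcal/mol, from start to end of the path. The path was traced from one initial conformer. The potential imitates ωB97M-V in def2-TZVPD.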